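The bond to make in `CCOc1ccc(/[N:9]=[CH:3]/[C:1](C)=[N+:4]=[N-:7])cc1>>CCOc1ccc(-[n:9]2[cH:3][c:1](C)[n:4][n:7]2)cc1` is N9-N7, and no bond has to break. As drawn, from left to right, this step is a ring closure of an alpha-diazoimine to a 1,2,3-triazole.

What does this ask of the chain of atoms in the reactant? N9 carries the ethoxyphenyl ring and stands double-bonded to C3. C3 is joined to C1, which bears a methyl group, and C1 is double-bonded to N4 of the diazo group, whose end atom is N7. Formal charges sit on N4, plus, and on N7, minus; the drawn product carries none. The new N9-N7 bond ties the two ends of this chain, and the product holds a five-membered ring of N9, C3, C1, N4 and N7. In the drawing, N9-C3 and C1-N4 drop to single bonds and C3-C1 rises to a double bond.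

How high is the barrier to this ring closure, and how far does its number depend on the level? The saddle point and the minima on both sides were optimised at B3LYP-D3(BJ)/def2-SVP, and each other level is a single point on those structures. The level is B3LYP-D3(BJ)/def2-SVP in the gas phase and the energies are given in electronic energy, unless something else is named; a barrier is counted from the minimum at the reactant end of the path. The geometry's own level gives the step a barrier in electronic energy above the minimum at the reactant end of the path at B3LYP-D3(BJ)/def2-SVP in the gas phase that comes to 6.6 kcal/mol.

What does a change of basis set alone give? The step then has a barrier in electronic energy above the minimum at the reactant end of the path at B3LYP-D3(BJ)/6-31G(d)//B3LYP-D3(BJ)/def2-SVP in the gas phase that comes to 6.3 kcal/mol.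

And a change of functional, with the basis set kept? Here the step meets a barrier in electronic energy above the minimum at the reactant end of the path at PBE0-D3(BJ)/def2-SVP//B3LYP-D3(BJ)/def2-SVP in the gas phase that comes to 6.8 kcal/mol.

What remains is the level that differs in both functional and basis set. It gives the step a barrier in electronic energy above the minimum at the reactant end of the path at ωB97X-D/6-311+G(d,p)//B3LYP-D3(BJ)/def2-SVP in the gas phase that comes to 8.9 kcal/mol.

What of the two ends of the path, product set against reactant? The geometry's own level has a -21.7 kcal/mol reaction energy in electronic energy between the minima at the two ends of the path at B3LYP-D3(BJ)/def2-SVP in the gas phase. The change of basis set brings a -22.3 kcal/mol reaction energy in electronic energy between the minima at the two ends of the path at B3LYP-D3(BJ)/6-31G(d)//B3LYP-D3(BJ)/def2-SVP in the gas phase. The change of functional brings a -27.5 kcal/mol reaction energy in electronic energy between the minima at the two ends of the path at PBE0-D3(BJ)/def2-SVP//B3LYP-D3(BJ)/def2-SVP in the gas phase. The remaining level brings a -26.0 kcal/mol reaction energy in electronic energy between the minima at the two ends of the path at ωB97X-D/6-311+G(d,p)//B3LYP-D3(BJ)/def2-SVP in the gas phase.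

How large is each shift of the barrier, level by level? For the change of basis set, set against B3LYP-D3(BJ)/def2-SVP, B3LYP-D3(BJ)/6-31G(d)//B3LYP-D3(BJ)/def2-SVP moves the barrier, counted from the minimum at the reactant end of the path, by 0.2 kcal/mol, which counts as about the same, both in electronic energy in the gas phase. For the change of functional, set against B3LYP-D3(BJ)/def2-SVP, PBE0-D3(BJ)/def2-SVP//B3LYP-D3(BJ)/def2-SVP moves the barrier, counted from the minimum at the reactant end of the path, by 0.2 kcal/mol, which counts as about the same, both in electronic energy in the gas phase. For the level that differs in both, set against B3LYP-D3(BJ)/def2-SVP, ωB97X-D/6-311+G(d,p)//B3LYP-D3(BJ)/def2-SVP raises the barrier, counted from the minimum at the reactant end of the path, by 2.3 kcal/mol, both in electronic energy in the gas phase.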